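In the partner `[O:7]=[N+:5]([O-:9])C(F)(F)F`, N5 carries a trifluoromethyl group and the two oxygens O7 and O9. In the partner `[CH2:8]=[CH:4]OC`, C4 carries a methoxy group and C8 is a methylene end. The bonds O7-C8 and O9-C4 form in the same step. C8-C4 drops to a single bond, and O7-N5 drops to a single bond as well. The reacting atoms form a ring of five atoms at the transition state, in an exo arrangement, and the product is `CO[C@H]1CON(C(F)(F)F)O1`.

From these structures alone, one would expect the nitro group to be a poor partner. The forecaster reasoned that the delocalization in the nitro group would have to be substantially disrupted on the way to the transition state. It judged the product ring to be weakly bonded, with two weak nitrogen-oxygen single bonds and a pyramidal nitrogen carrying three electronegative substituents. The forecaster expected these costs to show in the barrier, and it thought electronic activation by the trifluoromethyl and methoxy groups would keep the climb in check. The forecaster reasoned that two new carbon-oxygen single bonds would be bought with one carbon-carbon pi bond and the delocalization of the nitro group. The forecaster expected a downhill step, and it thought weak bonding at nitrogen would take back part of the gain.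

Unless something else is named, an energy here is an electronic energy at ωB97M-V/def2-TZVP on geometries from B3LYP-D3(BJ)/def2-SVP in the gas phase, and a barrier is counted from the separated molecules. The calculation places the saddle point at a barrier of 20.8 kcal/mol in electronic energy above the separated molecules at ωB97M-V/def2-TZVP//B3LYP-D3(BJ)/def2-SVP in the gas phase. As to the climb, the blind forecast of 27.0 kcal/mol for the barrier in electronic energy above the separated molecules at ωB97M-V/def2-TZVP//B3LYP-D3(BJ)/def2-SVP in the gas phase came out 6.2 kcal/mol too high. The overall change comes to a -23.5 kcal/mol reaction energy in electronic energy between the separate, relaxed molecules of the two sides at ωB97M-V/def2-TZVP//B3LYP-D3(BJ)/def2-SVP in the gas phase. The blind forecast of -12.0 kcal/mol for the reaction energy in electronic energy between the separate, relaxed molecules of the two sides at ωB97M-V/def2-TZVP//B3LYP-D3(BJ)/def2-SVP in the gas phase came out 11.5 kcal/mol too high.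

The saddle point stays the same while the kind of energy changes. Zero-point energy is the vibrational energy that a molecule retains even in its lowest vibrational state. With that term included, the saddle point stands at a barrier of 21.6 kcal/mol in electronic energy with zero-point energy above the separated molecules at ωB97M-V/def2-TZVP//B3LYP-D3(BJ)/def2-SVP in the gas phase. Going from electronic energy to electronic energy with zero-point energy at B3LYP-D3(BJ)/def2-SVP in the gas phase moves the barrier, counted from the separated molecules, by 0.8 kcal/mol, which counts as about the same. Enthalpy comes next, with a barrier of 20.9 kcal/mol in enthalpy above the separated molecules at ωB97M-V/def2-TZVP//B3LYP-D3(BJ)/def2-SVP in the gas phase. Going from electronic energy to enthalpy at B3LYP-D3(BJ)/def2-SVP in the gas phase moves the barrier, counted from the separated molecules, by 0.2 kcal/mol, which counts as about the same. The harmonic treatment then gives a barrier of 34.9 kcal/mol in free energy (harmonic, 1 atm) above the separated molecules at ωB97M-V/def2-TZVP//B3LYP-D3(BJ)/def2-SVP in the gas phase. Going from electronic energy to free energy (harmonic, 1 atm) at B3LYP-D3(BJ)/def2-SVP in the gas phase raises the barrier, counted from the separated molecules, by 14.1 kcal/mol. Treating the low modes after Grimme gives a barrier of 34.9 kcal/mol in free energy (low modes after Grimme, 1 atm) above the separated molecules at ωB97M-V/def2-TZVP//B3LYP-D3(BJ)/def2-SVP in the gas phase. Going from electronic energy to free energy (low modes after Grimme, 1 atm) at B3LYP-D3(BJ)/def2-SVP in the gas phase raises the barrier, counted from the separated molecules, by 14.1 kcal/mol. A change of standard state brings a barrier of 33.0 kcal/mol in free energy (harmonic, 1 M) above the separated molecules at ωB97M-V/def2-TZVP//B3LYP-D3(BJ)/def2-SVP in the gas phase. Going from electronic energy to free energy (harmonic, 1 M) at B3LYP-D3(BJ)/def2-SVP in the gas phase raises the barrier, counted from the separated molecules, by 12.2 kcal/mol. With the Grimme treatment of the low modes, the same standard state brings a barrier of 33.0 kcal/mol in free energy (low modes after Grimme, 1 M) above the separated molecules at ωB97M-V/def2-TZVP//B3LYP-D3(BJ)/def2-SVP in the gas phase. Going from electronic energy to free energy (low modes after Grimme, 1 M) at B3LYP-D3(BJ)/def2-SVP in the gas phase raises the barrier, counted from the separated molecules, by 12.2 kcal/mol.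

The last variation keeps the geometries and changes the method. Across the methods, the barrier in electronic energy above the separated molecules in the gas phase, always with the saddle point and the minima on both sides as optimised at B3LYP-D3(BJ)/def2-SVP, comes to 14.4 kcal/mol at B3LYP-D3(BJ)/def2-SVP, 16.6 kcal/mol at M06-2X/6-31G(d), 21.0 kcal/mol at M06-2X/def2-TZVP, 20.2 kcal/mol at ωB97X-D/6-311+G(d,p) and 20.8 kcal/mol at ωB97M-V/def2-TZVP. Taking the methods one at a time, in electronic energy in the gas phase, the change from B3LYP-D3(BJ)/def2-SVP to M06-2X/6-31G(d)//B3LYP-D3(BJ)/def2-SVP raises the barrier, counted from the separated molecules, by 2.1 kcal/mol. With the triple-zeta basis, in electronic energy in the gas phase, the change from B3LYP-D3(BJ)/def2-SVP to M06-2X/def2-TZVP//B3LYP-D3(BJ)/def2-SVP raises the barrier, counted from the separated molecules, by 6.6 kcal/mol. For the remaining method, in electronic energy in the gas phase, the change from B3LYP-D3(BJ)/def2-SVP to ωB97X-D/6-311+G(d,p)//B3LYP-D3(BJ)/def2-SVP raises the barrier, counted from the separated molecules, by 5.8 kcal/mol.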